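Notes to self on `C[C:6](=O)[CH2:9][C@H:5](O)[NH2:2]>>O[CH:5]=[CH2:9].C[C:6](=O)[NH2:2]`. What sits where in the reactant `C[C:6](=O)[CH2:9][C@H:5](O)[NH2:2]`: C6 is a ketone carbon carrying a methyl group and the carbonyl oxygen. C9 is the methylene carbon between C6 and C5. C5 bears a hydroxyl group, a hydrogen and the amino nitrogen N2. In the products N2 sits on C6 in `C[C:6](=O)[NH2:2]`, and C5 and C9 make up the two-carbon piece `O[CH:5]=[CH2:9]`, with the hydroxyl group kept on C5.

Bookkeeping from the drawings. C6-N2 forms. C9-C6 breaks. C5-N2 breaks. C5-C9 rises to a double bond. The four reacting atoms N2, C5, C9 and C6 make a ring of four atoms at the transition state, so the amino group is handed over inside one molecule and the skeleton falls into two molecules.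

What would one expect from the structures alone? The forecaster reasoned that the lone pair on nitrogen is the nucleophile and that the carbonyl carbon should accept it readily. It reasoned that the new bond to nitrogen should therefore be further developed than the old one at the transition state. The hydroxyl group on C5 was thought to help nitrogen leave, and the forecaster judged that the methyl group on C6 would work against addition without deciding anything. For the geometry the forecaster pictured a forming bond shortened from a non-bonded separation, and it expected the breaking bond to nitrogen to be stretched but to keep a share of its bond order. For the energy the forecaster argued that a four-centre arrangement should be costly. It reasoned that two sigma bonds have to break in one step with no proton relay at hand, so the barrier should lie above that of a simple addition.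

Now the saddle point itself. The calculation gives C6-N2 at 1.59 Å and C9-C6 at 1.78 Å and C5-N2 at 2.04 Å at the transition state. On the forming bond: the forecast of 1.78 Å for C6-N2 came out 0.19 Å too long. On the breaking bond to nitrogen: the forecast of 2.02 Å for C5-N2 came out 0.02 Å too short, which counts as a hit.

How far has each bond changed in that one picture? A word on definitions: bond orders are Wiberg bond orders in the IAO basis and charges are IAO charges, at B3LYP-D3(BJ)/def2-SVP on the data set's geometries. The calculation gives a bond order of 0.77 for C6-N2 at the transition state and a bond order of 0.39 for C5-N2. As shares of the change: C6-N2 stands at 64% of its change in bond order, and C5-N2 stands at 63% of its change in bond order. On these two bonds to nitrogen: the blind forecast that C6-N2 would be further along than C5-N2 at the transition state stays open: the calculation does not settle it. The carbon-carbon bond is the other one to check, and the calculation gives a bond order of 0.62 for C9-C6 at the transition state. For it, C9-C6 stands at 37% of its change in bond order. Set against the new bond to nitrogen: C6-N2 is further along than C9-C6 at the transition state. The bond between the two carbons that stay joined shows a bond order of 1.19 for C5-C9 at the transition state. On where the saddle point stands between the two sides: on average the three forming and breaking bonds stand at 54% of their change in bond order, and the saddle point is central.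

Where does the charge sit in the four-atom ring? The calculation gives a charge of -0.52 e on N2 at the transition state and a charge of 0.41 e on C6. On the other two ring atoms it gives a charge of -0.38 e on C9 and a charge of 0.22 e on C5.

Now the energies, convention noted once: the level is B3LYP-D3/TZVP in the gas phase and the energies are given in electronic energy, unless something else is named; a barrier is counted from the reactant as the data set optimised it on its own. Bond orders and charges are ours, at B3LYP-D3(BJ)/def2-SVP on the geometries of the RGD1 data set; the energies are that set's own, at B3LYP-D3/TZVP; the set assigned the saddle point to this reaction with a trained classifier, and it reports no path followed from it at a DFT level. How high is the climb? The calculation gives a barrier of 59.4 kcal/mol in electronic energy at B3LYP-D3/TZVP in the gas phase (above the reactant as the data set optimised it on its own). On that number: the blind forecast of 48.0 kcal/mol for the barrier in electronic energy at B3LYP-D3/TZVP in the gas phase (above the reactant as the data set optimised it on its own) came out 11.4 kcal/mol too low. How do the two sides compare? The calculation gives an 8.7 kcal/mol reaction energy in electronic energy at B3LYP-D3/TZVP in the gas phase (between the molecules of the two sides, each as the data set optimised it on its own). For the back reaction, amide plus enol, it gives a 50.8 kcal/mol reverse barrier in electronic energy at B3LYP-D3/TZVP in the gas phase (above the separate products, each as the data set optimised it on its own).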